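A: Take `C[C:6](=O)[O:1][N-:5][C:4](=[O:7])[c:2]1ccncc1>>C[C:6](=O)[O-:1].c1c[c:2]([N:5]=[C:4]=[O:7])ccn1`. On the left, N5 carries the negative charge and stands between two groups. One neighbour is O1, the oxygen that holds the acetyl group through C6. The other is the carbonyl carbon C4, which holds O7 and the pyridine ring through C2. The ring nitrogen stands opposite C2.

B: Which bonds must change?

A: C2-N5 forms, while C2-C4 and N5-O1 break. C4-N5 rises to a double bond. On the right, O1 belongs to the carboxylate on C6, and N5 stands between the ring carbon C2 and C4.

The step drawn here, read from left to right, is a Lossen rearrangement of an O-acyl hydroxamate anion to an isocyanate and a carboxylate ion.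

B: What would one expect from these structures alone?

A: The forecaster reasoned that acetate would leave easily as a well stabilized anion. It thought the ring nitrogen would make the migration of C2 somewhat harder than for a plain phenyl ring. The forecaster argued that the good leaving group and the strongly nucleophilic nitrogen anion would still keep the barrier down. It expected a clearly downhill step, with a weak nitrogen-oxygen bond traded for the strong carbon-nitrogen double bond of the isocyanate. The forecaster reasoned that the charge would move onto a delocalized carboxylate and that two fragments would be released from one.

B: Then how high is the saddle point?

A: What follows is electronic energy at ωB97M-V/def2-TZVP on geometries from B3LYP-D3(BJ)/ma-def2-SVP (with p functions on hydrogen) in a conductor-like polarizable continuum model of water wherever nothing else is named, with each barrier counted from the reactant at its lowest located minimum; the geometries were optimised in that medium too. The calculation finds a barrier of 33.2 kcal/mol in electronic energy above the reactant at its lowest located minimum at ωB97M-V/def2-TZVP//B3LYP-D3(BJ)/ma-def2-SVP (with p functions on hydrogen) in a conductor-like polarizable continuum model of water.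

The blind forecast of 24.0 kcal/mol for the barrier in electronic energy above the reactant at its lowest located minimum at ωB97M-V/def2-TZVP//B3LYP-D3(BJ)/ma-def2-SVP (with p functions on hydrogen) in a conductor-like polarizable continuum model of water was 9.2 kcal/mol too low.

B: Does that figure stay put with zero-point energy?

A: With zero-point energy the calculation has a barrier of 30.1 kcal/mol in electronic energy with zero-point energy above the reactant at its lowest located minimum at ωB97M-V/def2-TZVP//B3LYP-D3(BJ)/ma-def2-SVP (with p functions on hydrogen) in a conductor-like polarizable continuum model of water.

B: And enthalpy?

A: Next comes a barrier of 30.8 kcal/mol in enthalpy above the reactant at its lowest located minimum at ωB97M-V/def2-TZVP//B3LYP-D3(BJ)/ma-def2-SVP (with p functions on hydrogen) in a conductor-like polarizable continuum model of water.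

B: What exactly is the free energy of activation?

A: It is the difference between saddle point and reactant that enters the rate of the step, with thermal terms included. The harmonic treatment gives a barrier of 28.8 kcal/mol in free energy (harmonic, 1 atm) above the reactant at its lowest located minimum at ωB97M-V/def2-TZVP//B3LYP-D3(BJ)/ma-def2-SVP (with p functions on hydrogen) in a conductor-like polarizable continuum model of water.

B: And the low modes?

A: Their treatment after Grimme leads to a barrier of 29.2 kcal/mol in free energy (low modes after Grimme, 1 atm) above the reactant at its lowest located minimum at ωB97M-V/def2-TZVP//B3LYP-D3(BJ)/ma-def2-SVP (with p functions on hydrogen) in a conductor-like polarizable continuum model of water.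

B: What of the standard state?

A: In the molar standard state the figure is a barrier of 29.2 kcal/mol in free energy (low modes after Grimme, 1 M) above the reactant at its lowest located minimum at ωB97M-V/def2-TZVP//B3LYP-D3(BJ)/ma-def2-SVP (with p functions on hydrogen) in a conductor-like polarizable continuum model of water.

B: Is there a second place to start the count?

A: The minimum at the reactant end of the path is a starting point of its own. Counted from there, the calculation has a barrier of 33.0 kcal/mol in electronic energy above the minimum at the reactant end of the path at ωB97M-V/def2-TZVP//B3LYP-D3(BJ)/ma-def2-SVP (with p functions on hydrogen) in a conductor-like polarizable continuum model of water.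

B: Where does the step lead?

A: The path ends with a reaction energy of -29.6 kcal/mol in electronic energy between the minima at the two ends of the path at ωB97M-V/def2-TZVP//B3LYP-D3(BJ)/ma-def2-SVP (with p functions on hydrogen) in a conductor-like polarizable continuum model of water. The geometry method shows a reaction energy of -34.6 kcal/mol in electronic energy between the minima at the two ends of the path at B3LYP-D3(BJ)/ma-def2-SVP (with p functions on hydrogen) in a conductor-like polarizable continuum model of water. The products, once apart, give a reaction energy of -25.4 kcal/mol in electronic energy between the separate, relaxed molecules of the two sides at ωB97M-V/def2-TZVP//B3LYP-D3(BJ)/ma-def2-SVP (with p functions on hydrogen) in a conductor-like polarizable continuum model of water.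

The blind forecast of -28.0 kcal/mol for the reaction energy in electronic energy between the separate, relaxed molecules of the two sides at ωB97M-V/def2-TZVP//B3LYP-D3(BJ)/ma-def2-SVP (with p functions on hydrogen) in a conductor-like polarizable continuum model of water was 2.6 kcal/mol too low.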